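`O=c1o[cH:2][cH:1][cH:4][c:7]1Cl.CC(C)(C)[C:6]#[CH:5]>>CC(C)(C)[C:6]1=[CH:5][C@@H:2]2OC(=O)[C@@:7]1(Cl)[CH:4]=[CH:1]2`

`O=c1o[cH:2][cH:1][cH:4][c:7]1Cl.c1coc([C:6]#[CH:5])c1>>O=C1O[C@@H:2]2[CH:1]=[CH:4][C@@:7]1(Cl)[C:6](c1ccco1)=[CH:5]2`

The two reactions drawn here belong to one class: read from left to right, each is a Diels-Alder reaction of a 2-pyrone with an alkyne.

The tert-butyl member and the 2-furyl member differ in a single group, the one on C6 of the alkyne. In the tert-butyl member, C6 carries a quaternary carbon with three methyl groups; in the 2-furyl member, it carries a furan ring, attached through the ring carbon next to the furan oxygen. The other partner is the same chlorinated pyrone in both members. This pyrone is a six-membered ring of five carbons and one oxygen, and it contains a lactone. C7 bears the chlorine and is bonded to the carbonyl carbon, C2 bears a hydrogen and is bonded to the ring oxygen, and C4 and C1 link C7 to C2. The alkyne is terminal: C5 bears a hydrogen, and C6 bears the varied group. In both members, two bonds form, C7-C6 and C2-C5, and no bond breaks as drawn. C6-C5 drops to a double bond. In the pyrone ring, C7-C4 and C1-C2 each drop to a single bond, and C4-C1 rises to a double bond. The varied group therefore sits directly on an atom that gains a bond. Each product is a bridged bicyclic lactone with C7 and C2 as bridgeheads. Three bridges join them: C4-C1, C6-C5 and the ester unit. The chlorine stays on C7, and the varied group stays on C6.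

All barriers here are electronic energies in the gas phase; which barrier is the lower is said only for gaps over 1.0 kcal/mol; the zero of both barriers is the separated molecules; the energies at both levels rest on the geometries optimised at B3LYP-D3(BJ)/def2-SVP.

At B3LYP-D3(BJ)/def2-SVP one finds a barrier of 17.6 kcal/mol for the tert-butyl member and of 13.5 kcal/mol for the 2-furyl member; the gap is 4.1 kcal/mol, and the lower barrier is the 2-furyl member's.

The barriers at B3LYP-D3(BJ)/def2-TZVP are 22.4 kcal/mol for the tert-butyl member and 17.3 kcal/mol for the 2-furyl member: the two lie 5.1 kcal/mol apart, and the 2-furyl member has the lower barrier.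

The tert-butyl member's barrier moves by +4.8 kcal/mol from B3LYP-D3(BJ)/def2-SVP to B3LYP-D3(BJ)/def2-TZVP, the 2-furyl member's by +3.8 kcal/mol; with its sign, as the 2-furyl member's barrier less the tert-butyl member's, the gap reads -4.1 kcal/mol and then -5.1 kcal/mol: a move of 1.0 kcal/mol.

With 533 pairs of 315 reactions of this class counted, by size, the median move is 3.7 kcal/mol for a barrier and 0.5 kcal/mol for a gap, and eight gaps of ten move by 1.0 kcal/mol or less; counted over the 344 pairs whose gap is called at B3LYP-D3(BJ)/def2-SVP: the same order at B3LYP-D3(BJ)/def2-TZVP in 296, the other order in none, too close to call in 48; the count holds this pair too.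

As for a further pair of this class, the gap at B3LYP-D3(BJ)/def2-TZVP is usually found within 1.0 kcal/mol of the gap at B3LYP-D3(BJ)/def2-SVP; the barriers themselves move at least twice as far: 3.7 kcal/mol in the median against 0.5 kcal/mol; none of these numbers says how accurate either level is.

With 1.0 kcal/mol, the move of this pair's gap lies within the 1.0 kcal/mol that eight of ten keep; and the order stands: the lower barrier is the 2-furyl member's at B3LYP-D3(BJ)/def2-SVP and at B3LYP-D3(BJ)/def2-TZVP.

How often such an estimate holds was counted on some computed cases of the class; for further cases it may hold less often.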